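Which bonds change in `C/[N+:4]([CH2-:2])=[CH:5]/C#N.C/[CH:3]=[CH:1]/[N+](=O)[O-]>>C[N:4]1[CH2:2][C@@H:1]([N+](=O)[O-])[C@H:3](C)[C@H:5]1C#N`, what are the molecules on its two sides, and where does this step stand in its class? Two bonds have to be made and none broken outright: C5-C3 forms between the cyano-bearing carbon of the ylide and the methyl-bearing carbon of the alkene, and C2-C1 forms between the methylene end of the ylide and the nitro-bearing carbon of the alkene. C3-C1 drops to a single bond. As drawn, from left to right, this step is a 1,3-dipolar cycloaddition of an azomethine ylide to an alkene. In the ylide, N4 carries a formal positive charge, a methyl group, a single bond to C2 and a double bond to C5. C2 is a methylene carbon with a formal negative charge, and C5 holds one hydrogen and the cyano group. In the alkene, C3 holds one hydrogen and a methyl group and C1 holds one hydrogen and the nitro group, the two groups trans across the double bond as drawn. The product is a saturated five-membered ring with one nitrogen, a pyrrolidine. Its ring runs from N4 through C2, C1, C3 and C5 and closes back on N4. There the formal charges on N4 and C2 are gone, N4 has single bonds alone, and C1, C3 and C5 are stereocentres, each with its configuration drawn. All energies are electronic energies in the gas phase; only the level of the energy changes: the geometries are those of B3LYP-D3(BJ)/def2-SVP; reaction energies are differences between the separate, relaxed molecules of the two sides. For this step the calculation gives a reaction energy of -55.9 kcal/mol at B3LYP-D3(BJ)/def2-SVP and of -63.0 kcal/mol at ωB97M-V/def2-TZVP: the reaction energy shifts by -7.1 kcal/mol. Over 449 counted steps of this class, the median shift is -6.9 kcal/mol, with eight of ten between -8.5 kcal/mol and -5.0 kcal/mol; this step, one of those counted, lies inside that span. As to a further step of the class, its reaction energy at B3LYP-D3(BJ)/def2-SVP less 6.9 kcal/mol stands for the one at ωB97M-V/def2-TZVP, usually to within 1.9 kcal/mol (how far the span above reaches from its median); such a margin covers the move from one level to the other and says nothing of the error left at the second. For this step the rule yields -55.9 kcal/mol less 6.9 kcal/mol, that is -62.8 kcal/mol, where ωB97M-V/def2-TZVP gives -63.0 kcal/mol, a gap of 0.2 kcal/mol, inside the margin.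

How often such an estimate holds was counted on some computed cases of the class; for further cases it may hold less often.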